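Which bonds form and which are lost in this step, and what is its reaction energy? In `C[C:9](=[CH2:4])[CH-:1][N+:2](C#N)=[CH2:6]>>C[C:9]1=[CH:1][N:2](C#N)[CH2:6][CH2:4]1`, the cyano group sits on N2, next to the methylene end C6, and a methyl group sits on C9, next to the methylene end C4. The step drawn here, read from left to right, is a 1,5-electrocyclisation of a C-vinyl azomethine ylide. The reactant is an open chain with double bonds at C9-C4 and N2-C6. It carries two formal charges, a negative one on C1, which bears one hydrogen, and a positive one on N2. The product is a five-membered ring of four carbons and one nitrogen, and it carries no formal charge. The new bond C6-C4 forms between the two methylene ends. N2-C6 drops to a single bond, C9-C4 drops to a single bond, and C1-C9 rises to a double bond. No bond is lost altogether. The level is B3LYP-D3(BJ)/def2-SVP in the gas phase, for geometries and harmonic frequencies too; in this class one molecule becomes another; both reaction energies are differences between the reactant and the product, each at its lowest located minimum, product side less reactant side; each species counts as an ideal gas at 1 atm, 298.15 K. This step's reaction energy is -56.1 kcal/mol in electronic energy and -53.5 kcal/mol in free energy: a correction of +2.6 kcal/mol. The entropy term alone comes to +0.7 kcal/mol: as many molecules leave as entered, and what changes is mostly vibration; the remaining +1.9 kcal/mol of the correction comes from zero-point energy and thermal enthalpy. Whatever the class, over 14,077 computed steps in which one molecule becomes another, the largest with 26 non-hydrogen atoms, the middle one of the corrections is 0.0 kcal/mol; four in five stay between -1.7 kcal/mol and +2.8 kcal/mol; a step of an unknown class can go by its electronic reaction energy alone, give or take 2.8 kcal/mol. The 124 steps counted for this class have their median correction at +2.7 kcal/mol, and four in five of the corrections lie between +2.1 kcal/mol and +3.2 kcal/mol; this step's own correction lies inside that range. The finer rule puts the reaction energy in free energy of a further step of the class at its electronic reaction energy plus 2.7 kcal/mol, margin 0.6 kcal/mol, as far as that range reaches from the median; both margins are on the correction between the two kinds of energy, neither on the level's own error. On this step the coarser rule adds nothing: -56.1 kcal/mol against -53.5 kcal/mol computed, 2.6 kcal/mol apart, inside the coarser rule's margin of 2.8 kcal/mol. With the class's median instead, -56.1 kcal/mol plus 2.7 kcal/mol makes -53.4 kcal/mol, 0.1 kcal/mol away from the computed -53.5 kcal/mol, inside the class's margin of 0.6 kcal/mol; of the two the class's rule lands nearer.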